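Notes to self on `CC(=O)O/[CH:7]=[CH:6]/[CH2:8][CH2:2]/[CH:9]=[CH:5]/C>>CC(=O)O[C@@H:7]([C@@H:5](C)[CH:9]=[CH2:2])[CH:6]=[CH2:8]`. Start with the groups as drawn. C7 carries the oxygen of the acetate group and is double-bonded to C6. C5 carries a methyl group and is double-bonded to C9. The two alkenes are linked through the methylene carbons C8 and C2. In the step C5-C7 forms and C2-C8 breaks. C5-C9 and C6-C7 each drop to a single bond, while C9-C2 and C8-C6 each rise to a double bond. The reacting atoms form a ring of six atoms at the transition state, and its shape is a boat.

Now the blind view from the structures. The forecaster reasoned that a boat should cost more than a chair of the same diene. It thought that the oxygen on C7 would help the bond changes there and bring the barrier down somewhat. The methyl group on C5 was expected to offset a part of that help. For the reaction energy, the forecaster argued that trading two internal alkenes for two terminal ones should cost energy, and that losing the link between alkene and ester oxygen should cost some as well. It expected the new branching at C5 and C7 to pay back a part.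

Convention for everything below: the level is ωB97M-V/def2-TZVP//B3LYP-D3(BJ)/def2-SVP in the gas phase and the energies are given in electronic energy, unless something else is named; a barrier is counted from the reactant at its lowest located minimum. For the saddle point the calculation finds a 47.7 kcal/mol barrier in electronic energy above the reactant at its lowest located minimum at ωB97M-V/def2-TZVP//B3LYP-D3(BJ)/def2-SVP in the gas phase. On the height of the barrier, the blind forecast of 39.0 kcal/mol for the barrier in electronic energy above the reactant at its lowest located minimum at ωB97M-V/def2-TZVP//B3LYP-D3(BJ)/def2-SVP in the gas phase was 8.7 kcal/mol too low. The two sides are separated by a reaction energy in electronic energy between the separate, relaxed molecules of the two sides at ωB97M-V/def2-TZVP//B3LYP-D3(BJ)/def2-SVP in the gas phase that comes to 0.7 kcal/mol. The blind forecast of 4.0 kcal/mol for the reaction energy in electronic energy between the separate, relaxed molecules of the two sides at ωB97M-V/def2-TZVP//B3LYP-D3(BJ)/def2-SVP in the gas phase was 3.3 kcal/mol too high.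

Next, the same geometries at other levels: the barrier in electronic energy above the reactant at its lowest located minimum in the gas phase, always with the saddle point and the minima on both sides as optimised at B3LYP-D3(BJ)/def2-SVP, comes to 40.1 kcal/mol at B3LYP-D3(BJ)/def2-SVP, 44.1 kcal/mol at PBE0-D3(BJ)/def2-SVP, 43.6 kcal/mol at PBE0-D3(BJ)/def2-TZVP, 48.4 kcal/mol at ωB97X-D/def2-TZVP and 47.7 kcal/mol at ωB97M-V/def2-TZVP.

Then the kinds of energy. Zero-point energy is the vibrational energy that a molecule keeps even in its lowest vibrational state. Adding it, going from electronic energy to electronic energy with zero-point energy at B3LYP-D3(BJ)/def2-SVP in the gas phase lowers the barrier, counted from the reactant at its lowest located minimum, by 1.5 kcal/mol. One step on, going from electronic energy to enthalpy at B3LYP-D3(BJ)/def2-SVP in the gas phase lowers the barrier, counted from the reactant at its lowest located minimum, by 2.0 kcal/mol. With the harmonic treatment, going from electronic energy to free energy (harmonic, 1 atm) at B3LYP-D3(BJ)/def2-SVP in the gas phase moves the barrier, counted from the reactant at its lowest located minimum, by 0.7 kcal/mol, which counts as about the same. The number I want to carry along is a 47.6 kcal/mol barrier in free energy (low modes after Grimme, 1 M) above the reactant at its lowest located minimum at ωB97M-V/def2-TZVP//B3LYP-D3(BJ)/def2-SVP in the gas phase.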